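The 3-furyl member is drawn as `C[BH-:8](C)[N+:3](c1ccoc1)=[C:7](C)C>>C[B:8](C)[N:3](c1ccoc1)[CH:7](C)C`, and the difluoromethyl member as `C[BH-:8](C)[N+:3](C(F)F)=[C:7](C)C>>C[B:8](C)[N:3](C(F)F)[CH:7](C)C`.

One class holds both reactions shown: taken from left to right as drawn, either one is a hydride shift from boron to carbon in the Lewis adduct of a borane and an imine.

A single group separates the two structures: N3 bears a 3-furyl group in the 3-furyl member and a difluoromethyl group in the difluoromethyl member. The 3-furyl group is a five-membered ring holding one oxygen atom, attached through a ring carbon. The difluoromethyl group is one carbon bearing two fluorine atoms and a hydrogen. On the left-hand side of each reaction stands one molecule with two formal charges: B8, formally negative, bears two methyl groups and H8 and is bonded to N3; N3, formally positive, is doubly bonded to C7, which bears two methyl groups. On the right-hand side stands one molecule with no formal charges, in which B8 has three bonds. The changes are the same in both members: the H8-C7 bond forms, B8-H8 breaks, and C7-N3 drops to a single bond. The varied group stands on N3 on both sides of each reaction. N3 is itself an atom whose bonds change, and through it the group lies next to both B8 and C7.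

Right-hand side less left-hand side, taken between the reactant and the product, each at its lowest located minimum: that is either member's reaction energy; the level B3LYP-D3(BJ)/def2-SVP and the gas phase are common to the four reaction energies; the same structures, optimised at B3LYP-D3(BJ)/def2-SVP, are used for both kinds of energy, and the harmonic frequencies come from that level; a difference of 1.0 kcal/mol or less is too close to call; above that, the lower reaction energy is the more negative or less positive one; each free energy is that of ideal gases at 1 atm and 298.15 K.

In electronic energy the 3-furyl member shows a reaction energy of -32.5 kcal/mol, the difluoromethyl member one of -36.3 kcal/mol; the difference comes to 3.8 kcal/mol, and the lower value belongs to the difluoromethyl member.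

For the reaction energy in free energy the calculation returns -31.0 kcal/mol for the 3-furyl member and -34.1 kcal/mol for the difluoromethyl member; the difference comes to 3.1 kcal/mol, and the lower value belongs to the difluoromethyl member.

The difference, the difluoromethyl member's reaction energy less the 3-furyl member's, is what a formal exchange would cost or give: the difluoromethyl member's reaction forwards together with the 3-furyl member's backwards.

As the kind of energy changes, the 3-furyl member's reaction energy shifts by +1.5 kcal/mol, the difluoromethyl member's by +2.2 kcal/mol; with its sign, the difference is -3.8 kcal/mol before and -3.1 kcal/mol after the change, 0.7 kcal/mol apart.

From 80 reactions of this class 115 pairs were formed and counted: one reaction energy shifts by 2.0 kcal/mol and a pair's difference by 0.6 kcal/mol (median sizes); in eight pairs out of ten the difference changes by 1.2 kcal/mol at most; 79 pairs can be ranked in electronic energy, and in free energy the ranking is unchanged in 63, reversed in none and lost, as too close, in 16; that count includes this pair.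

Given a further pair from this class, the difference in free energy can be put equal to the one in electronic energy, a rule that is off by 1.2 kcal/mol or less eight times out of ten; of the 79 ranked pairs the ranking survives in 63; one reaction energy alone shifts by 2.0 kcal/mol in the median, at least double the 0.6 kcal/mol of a difference; agreement between the two settings is counted; the accuracy of the harmonic treatment is a separate matter.

This pair's own difference changes by 0.7 kcal/mol between the two settings, within the rule's 1.2 kcal/mol; the difluoromethyl member stays the lower member, in electronic energy and in free energy.

How often such an estimate holds was counted on some computed cases of the class; for further cases it may hold less often.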